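`C[C:2](=[CH2:9])[C:3](C)=[O:5].C1[CH:6]=[CH:1]1>>C[C:2]1=[C:3](C)[O:5][C@@H:1]2C[C@@H:6]2[CH2:9]1`

`C[C:2](=[CH2:9])[CH:3]=[O:5].C1[CH:6]=[CH:1]1>>C[C:2]1=[CH:3][O:5][C@H:1]2C[C@H:6]2[CH2:9]1`

One class holds both reactions shown: taken from left to right as drawn, either one is a hetero-Diels-Alder reaction of a heterodiene with an alkene.

The acetyl member and the formyl member share the same alkene on the left-hand side, a three-membered ring whose double bond is C6-C1, and the same heterodiene chain of C9, C2, C3 and O5, with a methyl group on C2. Each right-hand side is a single molecule, in which a six-membered ring of O5, C3, C2, C9, C6 and C1 shares C6-C1 with the three-membered ring. Two bonds stand on the right-hand side that the left-hand side lacks: C9-C6 and O5-C1. C9-C2, C3-O5 and C6-C1 each drop to a single bond, and C2-C3 rises to a double bond. The one group changed is the one on C2: acetyl in the acetyl member, formyl in the formyl member. Its carbon C3 and oxygen O5 are atoms whose bonds change. C3 bears a methyl group in the acetyl member and a hydrogen in the formyl member, on both sides of each reaction.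

At neither level is a structure relaxed again: reactants and products stand as optimised at B3LYP-D3(BJ)/def2-SVP; the four reaction energies are electronic energies, computed for the gas phase; a reaction energy is, for both members, the difference between the separate, relaxed molecules of the two sides, left-hand side subtracted from right-hand side; two reaction energies within 1.0 kcal/mol of each other are too close to call; otherwise the more negative one is named as the lower. The reaction energies at B3LYP-D3(BJ)/def2-SVP are -53.2 kcal/mol (the acetyl member) and -54.9 kcal/mol (the formyl member); the two differ by 1.7 kcal/mol, with the formyl member the lower. For the reaction energy at ωB97M-V/def2-TZVP the calculation returns -51.2 kcal/mol for the acetyl member and -53.4 kcal/mol for the formyl member, so that the formyl member lies 2.2 kcal/mol lower. On paper, the formyl member's reaction forwards and the acetyl member's backwards add up to an exchange, whose energy is the formyl member's reaction energy less the acetyl member's. The acetyl member's reaction energy shifts by +2.0 kcal/mol between B3LYP-D3(BJ)/def2-SVP and ωB97M-V/def2-TZVP; the formyl member's shifts by +1.5 kcal/mol; that takes the difference from -1.7 kcal/mol to -2.2 kcal/mol: a change of 0.5 kcal/mol. The count for this class covers 112 pairs built from 141 reactions: 0.2 kcal/mol is the median size of a difference's change, 0.7 kcal/mol that of a reaction energy's shift; in eight pairs out of ten the change is 0.6 kcal/mol or less; a lower member can be named at B3LYP-D3(BJ)/def2-SVP in 76 pairs: at ωB97M-V/def2-TZVP the same member is lower in 74, the other in none, and the call is too close in 2; that count includes this pair. Looking ahead to the next pair of this class, carry the difference at B3LYP-D3(BJ)/def2-SVP over unchanged; eight times out of ten the difference at ωB97M-V/def2-TZVP lies within 0.6 kcal/mol of that; in 74 of the 76 ranked pairs the lower member stays the same; for a single reaction energy the median shift is 0.7 kcal/mol, two times the difference's 0.2 kcal/mol or more; the counts compare one setting with the other and give no verdict on either level. Carried over unchanged, this pair's difference would be off by 0.5 kcal/mol, within the 0.6 kcal/mol allowed; and the formyl member keeps the lower reaction energy from B3LYP-D3(BJ)/def2-SVP to ωB97M-V/def2-TZVP.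

How often such an estimate holds was counted on some computed cases of the class; for further cases it may hold less often.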